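`CO[c:8]1[cH:1][cH:7]o[cH:2]1.C[CH:9]=[O:3]`

Two bonds have to be made here: C2-C9 forms and C7-O3 forms. Nothing has to come apart outright; the remaining changes are changes of bond order. C9-O3 drops to a single bond, C2-C8 and C1-C7 each drop to a single bond, and C8-C1 rises to a double bond.

One partner is a furan, `CO[c:8]1[cH:1][cH:7]o[cH:2]1`, a five-membered ring of four carbons and one unlabelled oxygen. C2 and C7 are the two ring carbons joined to that oxygen, and each carries a hydrogen. C8 stands next to C2 and bears a methoxy group. C1 lies between C8 and C7 and carries a hydrogen. The other partner is acetaldehyde, `C[CH:9]=[O:3]`, whose carbonyl carbon C9 bears a methyl group and a hydrogen, with O3 as the carbonyl oxygen. So the aldehyde carbon goes to the furan carbon beside the methoxy-bearing one, and the aldehyde oxygen goes to the other carbon beside the ring oxygen. At the transition state, C2, C8, C1, C7, O3 and C9 form a ring of six atoms, on the endo approach.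

The product is `CO[C:8]1=[CH:1][C@H:7]2O[C@@H:2]1[C@@H:9](C)[O:3]2`, a bicycle with C2 and C7 as its bridgeheads. Three bridges join them: the old ring oxygen alone, C8 and C1 with their double bond, and C9 with O3. The methoxy group stays on C8, on the double bond and beside C2. C1 keeps its hydrogen at the other end of that double bond. The methyl group stays on C9, which is bonded to C2 and O3 in the new ring. C7 ends up carrying two oxygens, the old ring oxygen and O3, and one hydrogen: an acetal carbon. C2, C7 and C9 are stereocentres in the product as drawn.

For this reaction's class there is a card, counted over 33 reactions that we computed ourselves; as drawn, each is a hetero-Diels-Alder reaction of a diene with a heterodienophile, and each has a path that joins its two ends; all of them are computed here along the path that takes the endo approach, and pair a furan with an aliphatic aldehyde. The level is ωB97M-V/def2-TZVP//B3LYP-D3(BJ)/def2-SVP in the gas phase, the energies are electronic, and a barrier counts from the separated molecules. From 14.3 kcal/mol to 28.6 kcal/mol run the middle eight tenths of the card's barriers; the median of all is 26.1 kcal/mol. As an estimate for a member left out, the median of the others has a mean absolute error of 4.6 kcal/mol; for 42% of the members it lies within two kcal/mol. Made without this reaction, the estimate is 26.3 kcal/mol. Computed for this reaction itself, the barrier is 20.8 kcal/mol. This barrier lies inside the span in which eight of ten of the card's barriers lie. The estimate is 5.5 kcal/mol too high; this miss is larger than the card's mean error, 4.6 kcal/mol. At the saddle point, C2-C9 measures 1.83 Å to 1.95 Å in eight of ten of the card's reactions, 1.88 Å by the card's estimate and 1.86 Å in the calculation; C7-O3 measures 1.90 Å to 2.07 Å in eight of ten of the card's reactions, 1.97 Å by the card's estimate and 2.06 Å in the calculation. By how far its bonds have changed, this is a central transition state.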